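The forecaster reasoned on seeing `N1(C(=O)[CH:3]=[CH2:1])C(=O)C=CC[C@@H]1/C=C/c1ccccc1.C[N:8](C)[CH2:6]>>C1C(N(C([CH:3][CH2:1][CH2:6][N:8](C)C)=O)[C@@H](/C=C/c2ccccc2)CC=1)=O` that C6 should attack the methylene end C1. The change drawn is an attack of a carbon radical at the methylene carbon of an alkene that bears a carbonyl group.

Now I read the drawn structures myself. C1 and C3 are the two alkene carbons. C3 carries the carbonyl group. C6 is the radical carbon, and it is bonded to N8. N8 carries two methyl groups. C1-C6 forms between the two molecules. C1-C3 turns into a single bond. The drawn product carries its radical on C3. I commit to that reading.

Back to the forecaster's line of thought. The forecaster reasoned that the nitrogen lone pair should feed the singly occupied orbital on C6, and that this radical would be strongly nucleophilic. The forecaster judged that the alkene should be electron-poor, since the nitrogen beside its carbonyl would be shared with a second carbonyl. The forecaster expected a very good polar match from that pair. The forecaster expected charge transfer to ease the transition state. It assumed that the methylene terminus would offer little resistance to attack. The forecaster expected a clearly exothermic step from the new sigma bond and the carbonyl-stabilised radical. The forecaster concluded that the transition state should be early, with a long forming bond C1-C6. The forecaster reasoned that the partners would be bound to each other before reaction, and that this binding would add to the barrier. It reasoned that the entropy penalty should be small, since the two partners would be associated.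

I turn to the calculation. Gas-phase free energy (low modes after Grimme, at 298 K and 1 atm) is meant, counted from the partners' complex. Both geometries and energies were obtained with a neural network potential named OrbMol v2.

I take the reactant first. It shows C1-C3 at 1.32 Å at the reactant end and N8-C6 measuring 1.37 Å at the reactant end of the path. I jump across to the product. It shows C1-C6 of length 1.56 Å at the path's product end, C1-C3 measuring 1.48 Å at the product end and N8-C6 measuring 1.44 Å at the path's end.

The transition state is next. For the two existing bonds I note C1-C3 measuring 1.34 Å in the transition structure and N8-C6 measuring 1.36 Å in the transition structure. The forming bond stands at C1-C6 measuring 2.69 Å at the saddle point. The guess of 2.39 Å for C1-C6 came out 0.30 Å too short.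

Now the energies. For the whole step I get a reaction energy of -16.1 kcal/mol between the two end minima. The height of the step is my last question. The calculation returns a barrier of 3.7 kcal/mol. The blind guess of 7.0 kcal/mol for the barrier came out 3.3 kcal/mol too high. The start is one located arrangement of the partners, in one conformer, which need not be the lowest. The potential aims to copy ωB97M-V with def2-TZVPD.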